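`C[CH2:6][OH:3].COC(=O)C[C@H](C)[CH:9]=[O:1]>>C[CH:6]=[O:3].COC(=O)C[C@H](C)[CH2:9][OH:1]`

`C[CH2:6][OH:3].C[C@@H](c1ccoc1)[CH:9]=[O:1]>>C[CH:6]=[O:3].C[C@@H](c1ccoc1)[CH2:9][OH:1]`

As drawn, from left to right, either reaction is an uncatalysed transfer of two hydrogens from an alcohol to a carbonyl group.

One substituent separates the (methoxycarbonyl)methyl member from the 3-furyl member: the group on the carbon bonded to C9. In the (methoxycarbonyl)methyl member, this group is a methylene carrying a methyl ester. In the 3-furyl member, it is a five-membered ring of four carbons and one oxygen, attached through a ring carbon that has no bond to the ring oxygen. The carbon bearing either group is a stereocentre that also holds a methyl group and a hydrogen. The changed group therefore sits next to a reacting atom, and none of its own atoms is a reacting atom. The remaining partner is ethanol in both members, with H6 on C6 and H3 on O3. The carbonyl partner in each member is an aldehyde, with C9 doubly bonded to O1. In both reactions, H6-C9 and H3-O1 form, while H6-C6 and O3-H3 break. C6-O3 rises to a double bond, and C9-O1 drops to a single bond. Ethanol becomes acetaldehyde, and each aldehyde becomes a primary alcohol that keeps its stereocentre and its group.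

Every barrier below is an electronic energy in the gas phase; both levels are asked on one set of geometries, optimised at B3LYP-D3(BJ)/def2-SVP; for either member a barrier is the height above the separated molecules; which barrier is the lower is said only for gaps over 1.0 kcal/mol. At B3LYP-D3(BJ)/def2-SVP one finds a barrier of 19.9 kcal/mol for the (methoxycarbonyl)methyl member and of 19.1 kcal/mol for the 3-furyl member: the two lie 0.8 kcal/mol apart, too close to call. The (methoxycarbonyl)methyl member's barrier stands at 29.0 kcal/mol and the 3-furyl member's at 27.1 kcal/mol at ωB97M-V/def2-TZVP; the 3-furyl member's is the lower by 1.9 kcal/mol. The (methoxycarbonyl)methyl member's barrier moves by +9.1 kcal/mol from B3LYP-D3(BJ)/def2-SVP to ωB97M-V/def2-TZVP, the 3-furyl member's by +8.0 kcal/mol; with its sign, as the 3-furyl member's barrier less the (methoxycarbonyl)methyl member's, the gap reads -0.8 kcal/mol and then -1.9 kcal/mol: a move of 1.1 kcal/mol. With 250 pairs of 226 reactions of this class counted, barriers move by 9.1 kcal/mol in the median, gaps by 0.4 kcal/mol, each taken without its sign; in eight of ten pairs the gap moves by 0.8 kcal/mol at most; of the 136 pairs whose gap is called at B3LYP-D3(BJ)/def2-SVP, the order is kept at ωB97M-V/def2-TZVP by 101, turned round by none and too close to call for 35; the count holds this pair too. If a further pair of this class is in question, take the gap at B3LYP-D3(BJ)/def2-SVP as the estimate of the gap at ωB97M-V/def2-TZVP, usually to within 0.8 kcal/mol; against a gap's 0.4 kcal/mol, a barrier's own median move is 9.1 kcal/mol: twice as much or more; none of these numbers says how accurate either level is. Worked on this pair: a move of 1.1 kcal/mol, beyond the 0.8 kcal/mol that eight of ten keep; at B3LYP-D3(BJ)/def2-SVP the two are too close to call; at ωB97M-V/def2-TZVP the 3-furyl member has the lower barrier.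

How often such an estimate holds was counted on some computed cases of the class; for further cases it may hold less often.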